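`C(C[CH2:6][Br:7])C[N:4]1C[C@H](C[C@@H]1C(=O)N[C@H](CCc1ccccc1)C(=O)Nc1cc2c(nc1)cccc2)CN`

How far apart do N4, C6 and Br7 stand at the saddle point of this step, and how high is that saddle point? The step is drawn as `C(C[CH2:6][Br:7])C[N:4]1C[C@H](C[C@@H]1C(=O)N[C@H](CCc1ccccc1)C(=O)Nc1cc2c(nc1)cccc2)CN>>O=C([C@@H]1[N+:4]2(C[C@H](C1)CN)CCC[CH2:6]2)N[C@@H](C(Nc1cnc2ccccc2c1)=O)CCc1ccccc1.[Br-:7]`. The step is a displacement of bromide by an amine of the same chain, which closes a ring. N4 is the nitrogen of a saturated ring and carries a chain of four carbons, whose terminal carbon, C6, bears Br7. The saturated ring of the reactant has five members, and the product holds a second saturated ring of five members, with one nitrogen shared between the two rings. In the product N4 bears a positive formal charge, and Br7 stands apart as bromide. One bond forms, N4-C6, and one breaks, C6-Br7. The ring carbon next to N4 carries an amide group, and another ring carbon carries an aminomethyl group. What are the distances in the two outer pictures? The calculation yields C6-Br7 of length 1.96 Å in the path's first minimum and N4-C6 measuring 1.51 Å at the path's end. The saddle point between these pictures shows 2.09 Å for N4-C6 and 2.47 Å for C6-Br7 at the saddle. How much bonding do those two distances carry? In answer to this, the bond orders are of Wiberg's kind, taken from GFN2-xTB. The saddle point has an N4-C6 bond order of 0.29 at the transition state, beside a C6-Br7 bond order of 0.59. What remains is the energy of the step: how high is the saddle point, and where does the product stand? Energies and structures come from the neural network potential OrbMol v2. Throughout, barriers start from the starting minimum, in gas-phase free energy (298 K, 1 atm, low modes after Grimme), where nothing else is named. The computation finds a barrier of 21.9 kcal/mol. The ring closure comes with a reaction energy of -6.3 kcal/mol, between the two end minima, with the products together as an ion pair. One starting conformer underlies the barrier. The potential was fitted to ωB97M-V with def2-TZVPD.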